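The forecaster could see only the drawn structures, the list of bonds that change, and the method to be used. It saw no energy and no geometry from the calculation.

The starting material is `[H]/N=[C:8]1\[O:4][CH2:7][C@@:6]12CN2`. It holds a four-membered ring made of O4, C7, C6 and C8. C8 carries an imine nitrogen outside the ring, and C6 is the spiro carbon shared with a three-membered ring that contains nitrogen. In the step, C7-C6 breaks and C8-O4 breaks. These two bonds lie opposite each other in the ring, so the ring splits into two pieces: `N=[C:8]=[C:6]1CN1`, which keeps C8 and C6, and `[CH2:7]=[O:4]`, which is made of O4 and C7. The whole change is `[H]/N=[C:8]1\[O:4][CH2:7][C@@:6]12CN2>>N=[C:8]=[C:6]1CN1.[O:4]=[CH2:7]`.

The forecaster reasoned that a four-centre splitting of this kind gets no help from orbital symmetry, so the barrier should be high. It expected two things to soften that. The forecaster thought the imine nitrogen on C8 could take up electron density as the carbon-oxygen bond stretches. It also assumed that the small spiro-joined ring would start from a raised ground state. On the product side, the forecaster judged that a double bond outside the three-membered ring would be costly, and that the step should therefore cost energy overall. From this the forecaster concluded that the transition state would be late, with both breaking bonds expected to be long. It guessed that the carbon-oxygen bond would be the longer of the two, and that the carbon-carbon bond would come out somewhat shorter.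

Now to the calculation, starting with geometry. In the starting ring it gives a C7-C6 distance of 1.53 Å at the reactant end of the path and a C8-O4 distance of 1.38 Å. At the saddle point, where the reacting atoms form a ring of four, it finds 1.84 Å for C7-C6 and 2.38 Å for C8-O4 at the transition state. The saddle point has a single imaginary frequency of 492i cm-1.

How far has each bond gone? A note on terms: by bond order is meant the Wiberg bond order in the IAO basis, by charge the IAO charge, at B3LYP-D3(BJ)/def2-SVP. The calculation gives C7-C6 with a bond order of 0.53 at the transition state and C8-O4 with a bond order of 0.18. As for progress, C7-C6 stands at 46% of its change in bond order, and C8-O4 stands at 82% of its change in bond order. The two bonds that stay show C8-C6 with a bond order of 1.30 and O4-C7 with a bond order of 1.43. The oxygen carries -0.37 e on O4 at the reactant end of the path and -0.56 e on O4 at the transition state. On the course of the reaction, the path runs in one stage.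

Then the energies. On conventions, what follows is electronic energy at ωB97M-V/def2-TZVP on geometries from B3LYP-D3(BJ)/def2-SVP in the gas phase wherever nothing else is named, with each barrier counted from the minimum at the reactant end of the path. For the climb the calculation gives a barrier of 74.0 kcal/mol in electronic energy above the minimum at the reactant end of the path at ωB97M-V/def2-TZVP//B3LYP-D3(BJ)/def2-SVP in the gas phase. For the overall change it gives a reaction energy of 46.2 kcal/mol in electronic energy between the minima at the two ends of the path at ωB97M-V/def2-TZVP//B3LYP-D3(BJ)/def2-SVP in the gas phase.

That leaves the guesses, one at a time. On the place of the saddle point along the path: the blind forecast that the transition state would be late holds: the transition state is late. On the carbon-carbon distance: the blind forecast of 1.98 Å for C7-C6 at the transition state came out 0.14 Å too long, which counts as a hit. On the carbon-oxygen distance: the forecast of 2.08 Å for C8-O4 came out 0.30 Å too short. On the height of the climb: the blind forecast of 44.0 kcal/mol for the barrier in electronic energy above the minimum at the reactant end of the path at ωB97M-V/def2-TZVP//B3LYP-D3(BJ)/def2-SVP in the gas phase came out 30.0 kcal/mol too low.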